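`C[C:3]1=[C:6](Oc2ccccc2)[C@H:1]2CC[C@@H:2]1[C:5]2=[O:4]`

Start with what you can see on the drawing. C3 carries a methyl group, C6 next to it carries a phenoxy group, and those two atoms share a double bond. C5 is a carbonyl carbon, double-bonded to O4, and it bridges C1 and C2.

Here is the reaction: `C[C:3]1=[C:6](Oc2ccccc2)[C@H:1]2CC[C@@H:2]1[C:5]2=[O:4]>>C[C:3]1=[CH:2]CC[CH:1]=[C:6]1Oc1ccccc1.[C-:5]#[O+:4]`

Read it from left to right. C1-C5 and C2-C5 break, and C5 leaves with O4. C1-C6 and C3-C2 each rise to a double bond, and C6-C3 drops to a single bond. A six-membered ring remains.

As drawn, from left to right, this step is a cheletropic loss of carbon monoxide from a cyclic ketone to a diene.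

How high should this climb be? The forecaster reasoned that both bonds to C5 would have to stretch at once. It reasoned that some conjugation would be lost until the ring flattened. The forecaster thought the methyl and phenoxy groups would help the forming diene and take a little off the barrier.

And the energy of the whole step? The forecaster reasoned that the conjugated diene and the strong triple bond of carbon monoxide would outweigh the two carbon-carbon bonds lost. The step was expected to run clearly downhill.

Now to the calculation. What follows is electronic energy at ωB97M-V/def2-TZVP on geometries from B3LYP-D3(BJ)/def2-SVP in the gas phase wherever nothing else is named, with each barrier counted from the reactant at its lowest located minimum. The calculation gives a barrier in electronic energy above the reactant at its lowest located minimum at ωB97M-V/def2-TZVP//B3LYP-D3(BJ)/def2-SVP in the gas phase that comes to 37.2 kcal/mol. The blind forecast of 33.0 kcal/mol for the barrier in electronic energy above the reactant at its lowest located minimum at ωB97M-V/def2-TZVP//B3LYP-D3(BJ)/def2-SVP in the gas phase was 4.2 kcal/mol too low.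

Now walk through the kinds of energy, one at a time. With zero-point energy you get a barrier in electronic energy with zero-point energy above the reactant at its lowest located minimum at ωB97M-V/def2-TZVP//B3LYP-D3(BJ)/def2-SVP in the gas phase that comes to 34.5 kcal/mol. Enthalpy brings a barrier in enthalpy above the reactant at its lowest located minimum at ωB97M-V/def2-TZVP//B3LYP-D3(BJ)/def2-SVP in the gas phase that comes to 35.0 kcal/mol. Free energy gives a barrier in free energy (harmonic, 1 atm) above the reactant at its lowest located minimum at ωB97M-V/def2-TZVP//B3LYP-D3(BJ)/def2-SVP in the gas phase that comes to 33.9 kcal/mol. Change the treatment of the low modes and you find a barrier in free energy (low modes after Grimme, 1 atm) above the reactant at its lowest located minimum at ωB97M-V/def2-TZVP//B3LYP-D3(BJ)/def2-SVP in the gas phase that comes to 34.1 kcal/mol.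

What about the standard state? The standard state of a dissolved species is simply the reference concentration at which its free energy is quoted. On that footing you have a barrier in free energy (harmonic, 1 M) above the reactant at its lowest located minimum at ωB97M-V/def2-TZVP//B3LYP-D3(BJ)/def2-SVP in the gas phase that comes to 33.9 kcal/mol. The other treatment of the low modes shows a barrier in free energy (low modes after Grimme, 1 M) above the reactant at its lowest located minimum at ωB97M-V/def2-TZVP//B3LYP-D3(BJ)/def2-SVP in the gas phase that comes to 34.1 kcal/mol.

What happens if you keep the structures and change the method? Keeping the structures of the saddle point and of the minima on both sides as B3LYP-D3(BJ)/def2-SVP gave them, the barrier in electronic energy above the reactant at its lowest located minimum in the gas phase is 33.8 kcal/mol at B3LYP-D3(BJ)/def2-SVP, 32.7 kcal/mol at B3LYP-D3(BJ)/6-31G(d), 38.1 kcal/mol at PBE0-D3(BJ)/def2-TZVP, 39.4 kcal/mol at ωB97X-D/def2-TZVP and 37.2 kcal/mol at ωB97M-V/def2-TZVP. Now take each method in turn as a shift. Set against B3LYP-D3(BJ)/def2-SVP, B3LYP-D3(BJ)/6-31G(d)//B3LYP-D3(BJ)/def2-SVP lowers the barrier, counted from the reactant at its lowest located minimum, by 1.1 kcal/mol, both in electronic energy in the gas phase. Set against B3LYP-D3(BJ)/def2-SVP, PBE0-D3(BJ)/def2-TZVP//B3LYP-D3(BJ)/def2-SVP raises the barrier, counted from the reactant at its lowest located minimum, by 4.3 kcal/mol, both in electronic energy in the gas phase. Set against B3LYP-D3(BJ)/def2-SVP, ωB97X-D/def2-TZVP//B3LYP-D3(BJ)/def2-SVP raises the barrier, counted from the reactant at its lowest located minimum, by 5.6 kcal/mol, both in electronic energy in the gas phase.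

One question is left: what do the surroundings do to the climb? Going from the gas phase to a conductor-like polarizable continuum model of toluene at B3LYP-D3(BJ)/def2-SVP, in electronic energy, raises the barrier, counted from the reactant at its lowest located minimum, by 1.1 kcal/mol. Going from the gas phase to the SMD (solvation model based on density) continuum model of toluene at B3LYP-D3(BJ)/def2-SVP, in electronic energy, raises the barrier, counted from the reactant at its lowest located minimum, by 2.0 kcal/mol. Then comes a second pair. Going from the gas phase to a conductor-like polarizable continuum model of acetonitrile at B3LYP-D3(BJ)/def2-SVP, in electronic energy, raises the barrier, counted from the reactant at its lowest located minimum, by 1.9 kcal/mol. Going from the gas phase to the SMD (solvation model based on density) continuum model of acetonitrile at B3LYP-D3(BJ)/def2-SVP, in electronic energy, raises the barrier, counted from the reactant at its lowest located minimum, by 2.8 kcal/mol.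

Where does the step lead? The step shows a reaction energy in electronic energy between the minima at the two ends of the path at ωB97M-V/def2-TZVP//B3LYP-D3(BJ)/def2-SVP in the gas phase that comes to 4.1 kcal/mol. The same path shows a reaction energy in electronic energy between the minima at the two ends of the path at B3LYP-D3(BJ)/def2-SVP in the gas phase that comes to 6.0 kcal/mol. Its two sides have a reaction energy in electronic energy between the separate, relaxed molecules of the two sides at ωB97M-V/def2-TZVP//B3LYP-D3(BJ)/def2-SVP in the gas phase that comes to 6.8 kcal/mol. The blind forecast of -16.0 kcal/mol for the reaction energy in electronic energy between the separate, relaxed molecules of the two sides at ωB97M-V/def2-TZVP//B3LYP-D3(BJ)/def2-SVP in the gas phase was 22.8 kcal/mol too low.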